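What would you think on meeting `[H]/[C-:4]=[NH+:1]/[C:5](=O)CC(N)O` beside `[H]/N=C/C(=O)CC(N)O`? The forecaster thought of a carbon with a lone pair and a single hydrogen, with the neighbouring nitrogen feeding electrons toward it. To the forecaster the step was a shift of the acyl group from nitrogen to carbon in a single event on three centres.

Read the drawn structures yourself. In the reactant C5, the carbonyl carbon, is bonded to N1, and C4 carries the formal negative charge next to the formally positive N1. In the product C5 is bonded to C4, and N1 keeps only its hydrogen and the double bond to C4. So C5-C4 forms and C5-N1 breaks, and the three reacting atoms make a ring of three at the transition state.

How high should the climb be? The forecaster reasoned that the acyl carbon would be attacked by the lone pair on C4, while the carbonyl oxygen would take up the developing charge. It reasoned that this should make the shift easier than that of a hydrogen or an alkyl group. The forecaster also thought that the nitrogen would steady the starting structure and would resist giving up its acyl partner. From these two pulls it expected a barrier of middling height.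

And the geometry? The forecaster argued that a bridged shift on three centres would force both partial bonds to be developed at once. It expected the new C5-C4 contact to be still long, and it expected C5-N1 to be stretched only somewhat beyond an amide bond. The forecaster judged that the transition state should therefore be central.

Now the calculation, geometry first. For the bond that is being made, the calculation gives a C5-C4 distance of 1.74 Å at the transition state, against a C5-C4 distance of 1.51 Å at the product end of the path. On this length: the blind forecast of 1.95 Å for C5-C4 at the transition state was 0.21 Å too long. For the bond that is given up, the calculation starts from a C5-N1 distance of 1.44 Å at the reactant end of the path and arrives at a C5-N1 distance of 1.54 Å at the transition state. On this length: the forecast of 1.60 Å for C5-N1 was 0.06 Å too long, which counts as a hit.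

How far have the two bonds come? One convention is needed here: charges are IAO charges and bond orders are Wiberg bond orders in the IAO basis, at B3LYP-D3(BJ)/def2-SVP. By this count C5-C4 stands at 58% of its change in bond order at the transition state, and C5-N1 stands at 29% of its change in bond order. The calculation finds that the two forming and breaking bonds have made 43% of their change in bond order on average. On the position of the saddle point: the blind forecast that the transition state would be central holds: the transition state is central.

That leaves the energy, which needs its own convention: barriers are counted from the minimum at the reactant end of the path; unless something else is named they are given in electronic energy, in the gas phase, at ωB97M-V/def2-TZVP//B3LYP-D3(BJ)/def2-SVP. For the acyl shift the calculation gives a 28.6 kcal/mol barrier in electronic energy above the minimum at the reactant end of the path at ωB97M-V/def2-TZVP//B3LYP-D3(BJ)/def2-SVP in the gas phase. On this height: the blind forecast of 20.0 kcal/mol for the barrier in electronic energy above the minimum at the reactant end of the path at ωB97M-V/def2-TZVP//B3LYP-D3(BJ)/def2-SVP in the gas phase was 8.6 kcal/mol too low.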